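Let us draw it out and read what the structure tells us. Our starting molecule is `O=CCCC1CC1`, with labels `C1C([CH2:2][CH2:9][CH:4]=[O:1])[CH2:8]1`. An aldehyde group, C4 with O1, sits at one end of a chain. Next to C4 comes the methylene C9, then the methylene C2, and C2 hangs on a three-membered carbon ring. C8 is a ring carbon one position away from the carbon that carries the chain, and it bears H8.

Now the products: `C1[C@H:8]2[CH2:2][C@@H]12` and `[CH2:9]=[CH:4][OH:1]`. To get there, the hydrogen H8 has to leave C8 and arrive on the carbonyl oxygen, which means that C8-H8 breaks and O1-H8 forms. The chain is cut in the middle, where C9-C2 breaks. The freed methylene C2 turns to the ring carbon, and C2-C8 forms, so a second small ring is fused onto the one we had. In the fragment that leaves, O1-C4 drops to a single bond and C4-C9 rises to a double bond, and that fragment is the enol.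

At the saddle point the reacting atoms O1, C4, C9, C2, C8 and H8 form a ring of six atoms. Two bonds break and two bonds form within one step.

What we want to know is this: how high is the barrier for such a step, and how does that number depend on the level at which we evaluate it? Before any number goes on the board we fix our convention: energies are given in electronic energy at B3LYP-D3(BJ)/def2-SVP in the gas phase, unless something else is named, and a barrier is counted from the minimum at the reactant end of the path.

The geometries were optimised at B3LYP-D3(BJ)/def2-SVP, and with these structures we obtain a 90.2 kcal/mol barrier in electronic energy above the minimum at the reactant end of the path at B3LYP-D3(BJ)/def2-SVP in the gas phase. For the two ends of the path the same calculation yields a reaction energy in electronic energy between the minima at the two ends of the path at B3LYP-D3(BJ)/def2-SVP in the gas phase that comes to 48.2 kcal/mol.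

Now we keep these structures on the board and turn to the next name on our list. Here we find a 90.7 kcal/mol barrier in electronic energy above the minimum at the reactant end of the path at B3LYP/def2-SVP//B3LYP-D3(BJ)/def2-SVP in the gas phase. Set against the geometry's own level, in electronic energy in the gas phase, the change from B3LYP-D3(BJ)/def2-SVP to B3LYP/def2-SVP//B3LYP-D3(BJ)/def2-SVP moves the barrier, counted from the minimum at the reactant end of the path, by 0.5 kcal/mol, which counts as about the same. The products then come with a reaction energy in electronic energy between the minima at the two ends of the path at B3LYP/def2-SVP//B3LYP-D3(BJ)/def2-SVP in the gas phase that comes to 46.7 kcal/mol.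

The remaining level differs in name on both counts. It puts on the board a 91.8 kcal/mol barrier in electronic energy above the minimum at the reactant end of the path at ωB97M-V/def2-TZVP//B3LYP-D3(BJ)/def2-SVP in the gas phase, and beside it a reaction energy in electronic energy between the minima at the two ends of the path at ωB97M-V/def2-TZVP//B3LYP-D3(BJ)/def2-SVP in the gas phase that comes to 45.6 kcal/mol. As for the shift, in electronic energy in the gas phase, the change from B3LYP-D3(BJ)/def2-SVP to ωB97M-V/def2-TZVP//B3LYP-D3(BJ)/def2-SVP raises the barrier, counted from the minimum at the reactant end of the path, by 1.6 kcal/mol.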